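`C[C:1]([C:2](N)=[CH2:8])=[C:6](N)N`

Student: If a paper quotes one barrier for this ring closure, how high is that barrier at the other levels of theory?

Tutor: Begin with the ring in which the bonds change. At the saddle point the reacting atoms C6, C1, C2 and C8 form a ring of four atoms. You can trace it from the drawn reactant, `C[C:1]([C:2](N)=[CH2:8])=[C:6](N)N`. C6 carries two amino groups and is double-bonded to C1. C1 carries a methyl group and is singly bonded to C2. C2 carries one amino group and is double-bonded to the methylene carbon C8. The two ends of this chain of four carbons are C6 and C8, and in the reactant they are not joined.

Now look at the product, `C[C:1]1=[C:2](N)[CH2:8][C:6]1(N)N`. C6-C8 forms, and that closes the chain. C6-C1 drops to a single bond. C1-C2 rises to a double bond. C2-C8 drops to a single bond. So one new bond is made and three bonds of the chain trade their orders, all in the same step.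

The stationary points of this path, the saddle point and the minima on both sides, were optimised at B3LYP-D3(BJ)/def2-SVP. Each other level is a single point on those structures. That leaves open questions. How high is the climb at the level of the optimisation? What does each of the other two levels make of it, and which way does each shift go?

A convention comes before any energy: energies are given in electronic energy at B3LYP-D3(BJ)/def2-SVP in the gas phase, unless something else is named, and a barrier is counted from the minimum at the reactant end of the path.

For the climb itself the calculation gives a barrier in electronic energy above the minimum at the reactant end of the path at B3LYP-D3(BJ)/def2-SVP in the gas phase that comes to 38.9 kcal/mol. For the energy of the closed ring against the open chain it gives a 13.5 kcal/mol reaction energy in electronic energy between the minima at the two ends of the path at B3LYP-D3(BJ)/def2-SVP in the gas phase.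

Take the other levels by name, one after another. On the same structures the calculation gives a barrier in electronic energy above the minimum at the reactant end of the path at M06-2X/def2-TZVP//B3LYP-D3(BJ)/def2-SVP in the gas phase that comes to 42.1 kcal/mol. As for the shift, going from B3LYP-D3(BJ)/def2-SVP to M06-2X/def2-TZVP//B3LYP-D3(BJ)/def2-SVP, in electronic energy in the gas phase, raises the barrier, counted from the minimum at the reactant end of the path, by 3.2 kcal/mol. For the two ends of the path it gives an 11.2 kcal/mol reaction energy in electronic energy between the minima at the two ends of the path at M06-2X/def2-TZVP//B3LYP-D3(BJ)/def2-SVP in the gas phase.

The third level comes next, and here the calculation gives a barrier in electronic energy above the minimum at the reactant end of the path at ωB97M-V/def2-TZVP//B3LYP-D3(BJ)/def2-SVP in the gas phase that comes to 40.4 kcal/mol. For the two ends it gives a 9.3 kcal/mol reaction energy in electronic energy between the minima at the two ends of the path at ωB97M-V/def2-TZVP//B3LYP-D3(BJ)/def2-SVP in the gas phase. As for the shift in the climb, going from B3LYP-D3(BJ)/def2-SVP to ωB97M-V/def2-TZVP//B3LYP-D3(BJ)/def2-SVP, in electronic energy in the gas phase, raises the barrier, counted from the minimum at the reactant end of the path, by 1.5 kcal/mol.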